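Let us start with what the forecaster has in front of it. It can see the two structures, the bonds that change and the level asked about; it cannot see a single number of the calculation. On the board we draw `C=[CH:4]C.C[C:1](N)(N)[CH:3]=O>>C[CH:1](N)N.C=[C:4](C)[CH:3]=O`. Partner A is `C=[CH:4]C`, which bears C4 and H4, and partner B is `C[C:1](N)(N)[CH:3]=O`, which bears C1 and C3. C4 is the inner carbon of the double bond, and it bears a methyl group and H4. C1 bears a methyl group, two amino groups and C3, the formyl carbon. Two bonds form and two break: C1-H4 and C3-C4 form, while C4-H4 and C1-C3 break. The formyl group moves from C1 to C4, and H4 moves from C4 to C1. The reacting atoms C1, C3, C4 and H4 make up a ring of four atoms in the transition state.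

The forecaster reasoned that an exchange through a closed square should be costly between carbon centres. It expected the hydrogen on C4 to be tightly held, and it thought that this would add to the cost. The forecaster judged that the terminal double bond would take no part in the reorganisation, so that it could bring no relief. It reasoned that the step should be roughly balanced in energy. The forecaster concluded that the hydrogen would sit roughly midway between C4 and C1, slightly closer to C4. It expected the transition state to be central. It guessed a barrier from these costs, and it guessed a length for each of the two bonds to H4.

We begin with the hydrogen on its way out. The calculation starts from a C4-H4 distance of 1.10 Å at the reactant end of the path and arrives at a C4-H4 distance of 1.42 Å at the transition state. The forecast of 1.36 Å for C4-H4 came out 0.06 Å too short, which counts as a hit. Now we cross to the receiving carbon. In the computed path we find a C1-H4 distance of 1.11 Å at the product end of the path, set against a C1-H4 distance of 1.64 Å at the transition state. The forecast of 1.45 Å for C1-H4 came out 0.19 Å too short.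

The carbon skeleton comes next on the board. The breaking bond shows a C1-C3 distance of 1.53 Å at the reactant end of the path and then a C1-C3 distance of 1.94 Å at the transition state. The forming bond shows a C3-C4 distance of 1.83 Å and then a C3-C4 distance of 1.48 Å at the product end of the path. The optimised structure has a single imaginary frequency of 1225i cm-1. Which atoms move in that mode? C4-H4 makes up 47% of the stretching of the four forming and breaking bonds in the imaginary mode, and C1-H4 makes up 46% of the stretching of the four forming and breaking bonds in the imaginary mode. For the two carbon-carbon bonds, C3-C4 makes up 3% of the stretching of the four forming and breaking bonds in the imaginary mode, and C1-C3 makes up 3% of the stretching of the four forming and breaking bonds in the imaginary mode.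

Now we set a second yardstick beside the lengths. The charges are IAO charges and the bond orders are of Wiberg's kind, in the IAO basis, at B3LYP-D3(BJ)/def2-SVP. Starting again with the hydrogen, C4-H4 stands at 71% of its change in bond order at the transition state, while C1-H4 stands at 13% of its change in bond order. On the carbon skeleton, C1-C3 stands at 50% of its change in bond order, and C3-C4 stands at 49% of its change in bond order. The four forming and breaking bonds have made 46% of their change in bond order on average. The blind forecast that the transition state would be central holds: the saddle point is central. Along the path the bonds change in one stage.

We can also follow two atoms along the way. The migrating hydrogen appears as H4 with a charge of 0.14 e at the reactant end of the path and then H4 with a charge of 0.26 e at the transition state. The formyl carbon appears as C3 with a charge of 0.25 e at the reactant end of the path and then C3 with a charge of 0.13 e at the transition state. Turning to the frontier orbitals of the two partners, the gap from the HOMO of partner A to the LUMO of partner B at B3LYP-D3(BJ)/def2-SVP, 6.2 eV, is smaller than the gap from the HOMO of partner B to the LUMO of partner A at B3LYP-D3(BJ)/def2-SVP, 7.0 eV.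

That leaves the energy, so we write down our convention. Unless something else is named, an energy here is an electronic energy at ωB97M-V/def2-TZVP on geometries from B3LYP-D3(BJ)/def2-SVP in the gas phase, and a barrier is counted from the separated molecules. For the overall step, the calculation has a reaction energy in electronic energy between the separate, relaxed molecules of the two sides at ωB97M-V/def2-TZVP//B3LYP-D3(BJ)/def2-SVP in the gas phase that comes to -2.9 kcal/mol. Now we split the climb by partner. The electronic distortion energy of partner B at B3LYP-D3(BJ)/def2-SVP in the gas phase, 43.0 kcal/mol, is larger than that of partner A, 31.8 kcal/mol. The 31.8 kcal/mol of electronic energy to distort partner A, the 43.0 kcal/mol of electronic energy to distort partner B and the electronic interaction energy of -6.3 kcal/mol between them add up to the barrier of 68.5 kcal/mol in electronic energy above the separated molecules at B3LYP-D3(BJ)/def2-SVP in the gas phase. The height we came for is a barrier in electronic energy above the separated molecules at ωB97M-V/def2-TZVP//B3LYP-D3(BJ)/def2-SVP in the gas phase that comes to 73.8 kcal/mol. The blind forecast of 55.0 kcal/mol for the barrier in electronic energy above the separated molecules at ωB97M-V/def2-TZVP//B3LYP-D3(BJ)/def2-SVP in the gas phase came out 18.8 kcal/mol too low.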